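`C[C:5](C)=[N+:6]=[N-:2].CN(C)[C:9]#[N:3]`

C5-C9 and N2-N3 are the two bonds to be made in `C[C:5](C)=[N+:6]=[N-:2].CN(C)[C:9]#[N:3]>>CN(C)[C:9]1=[N:3][N:2]=[N:6][C:5]1(C)C`. Nothing is drawn as breaking outright: C5-N6 drops to a single bond, and C9-N3, triple on the left, ends as a double bond in the ring. N6-N2 is drawn double in both structures. The step drawn here, read from left to right, is a 1,3-dipolar cycloaddition of a diazo compound to a cyano group. Partner A is `C[C:5](C)=[N+:6]=[N-:2]`, which bears N2, C5 and N6, and partner B is `CN(C)[C:9]#[N:3]`, which bears N3 and C9. C5 carries two methyl groups and C9 a dimethylamino group, and in the product these two carbons are joined within a ring of five atoms: C5, N6, N2, N3 and C9.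

The drawing settles the connectivity and leaves the rest open: the length of the forming bonds, the direction of charge flow, the cost of reshaping each molecule and the height of the barrier. How long are the two forming bonds at the saddle point? The optimised structure has a single imaginary frequency of 366i cm-1 and C5-C9 at 2.16 Å and N2-N3 at 2.27 Å at the transition state. For comparison, the closed ring has C5-C9 at 1.52 Å at the product end of the path and N2-N3 at 1.40 Å. Is there one stage on the path, or more? The path runs in one stage.

Bond orders are Wiberg bond orders in the IAO basis and charges are IAO charges, at B3LYP-D3(BJ)/def2-SVP. In these terms, how far has each new bond come? C5-C9 has covered 37% of the way to its product bond order at the transition state, and N2-N3 has covered 23% of the way to its product bond order. On average the two forming bonds stand at 30% of their change in bond order, and this is an early transition state. The bonds already present in the partners show C5-N6 with a bond order of 1.18 at the transition state, C9-N3 with a bond order of 2.40 and N6-N2 with a bond order of 2.37.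

Which partner gives electrons? Partner A has given up 0.20 e of charge at the transition state, and partner B has taken up 0.20 e of charge at the transition state. And how are the frontier orbitals spaced across the two partners? Between them, the gap from the HOMO of partner B to the LUMO of partner A at B3LYP-D3(BJ)/def2-SVP, 5.6 eV, is smaller than the gap from the HOMO of partner A to the LUMO of partner B at B3LYP-D3(BJ)/def2-SVP, 6.4 eV.

The move to energies comes only now, with the geometry in hand. The setting, unless another is named: free energy (harmonic, 1 M), ωB97M-V/def2-TZVP//B3LYP-D3(BJ)/def2-SVP, the gas phase, with a barrier measured from the complex of the two partners. What does it cost to bend each partner into shape? The electronic distortion energy of partner A at B3LYP-D3(BJ)/def2-SVP in the gas phase, 18.3 kcal/mol, and that of partner B, 17.9 kcal/mol, are about the same. The 18.3 kcal/mol of electronic energy to distort partner A, the 17.9 kcal/mol of electronic energy to distort partner B and the electronic interaction energy of -17.9 kcal/mol between them add up to the barrier of 18.3 kcal/mol in electronic energy above the separated molecules at B3LYP-D3(BJ)/def2-SVP in the gas phase. How high, then, is the climb from the complex? The calculation gives a barrier that comes to 30.6 kcal/mol above the complex of the two partners, in free energy (harmonic, 1 M) at ωB97M-V/def2-TZVP//B3LYP-D3(BJ)/def2-SVP in the gas phase. The step ends with a reaction energy of -15.5 kcal/mol between the minima at the two ends of the path, in free energy (harmonic, 1 M) at ωB97M-V/def2-TZVP//B3LYP-D3(BJ)/def2-SVP in the gas phase.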